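`Clc1ccc([N:6]=[N+:5]=[N-:4])cc1.O=C1OC[CH:2]=[CH:8]1`

Two new bonds have to be made, N6-C8 and N4-C2, and the reaction as drawn is `Clc1ccc([N:6]=[N+:5]=[N-:4])cc1.O=C1OC[CH:2]=[CH:8]1>>O=C1OC[C@H:2]2[N:4]=[N:5][N:6](c3ccc(Cl)cc3)[C@@H:8]12`. No bond comes apart completely in the drawing. C8-C2 drops to a single bond, and N6-N5 drops to a single bond.

Reading the structures atom by atom settles who is who. N6 is the azide nitrogen that carries the chlorophenyl ring, N5 is the central nitrogen with the formal positive charge, and N4 is the terminal nitrogen with the formal negative charge. On the other partner, C8 and C2 are the two carbons of the ring double bond: C8 stands next to the carbonyl carbon, and C2 stands next to the ring methylene group. The drawn product holds a new ring of five atoms, fused to the five-membered ring of the alkene at C2 and C8. In that new ring, N4 and N5 are joined by a double bond, and N6 is bound to N5, to C8 and to the chlorophenyl ring. C2 and C8 each keep one hydrogen, and the formal charges of the azide are gone.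

The step drawn here, read from left to right, is a 1,3-dipolar cycloaddition of an azide to an alkene.

For the energies along the path, unless something else is named, barriers are counted from the complex of the two partners and given in electronic energy, in the gas phase, at B3LYP-D3(BJ)/def2-SVP. For the bonds, by bond order is meant the Wiberg bond order in the IAO basis. Along the path the bonds change in one stage.

How far apart do N6 and C8, and N4 and C2, stand near the start of the stretch, and what is the energy there? The point at 3% of the stretch of the path in which the bonds change has an electronic energy at B3LYP-D3(BJ)/def2-SVP in the gas phase of 8.3 kcal/mol above the complex of the two partners, with 2.49 Å for N6-C8 (bond order 0.05), 2.59 Å for N4-C2 (0.06).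

Where does the transition state lie? The transition state is reached at 48% of the stretch of the path in which the bonds change.

How high does that transition state stand? The calculation gives a 19.5 kcal/mol barrier at B3LYP-D3(BJ)/def2-SVP in the gas phase, in electronic energy, above the complex of the two partners. Beside it stands a 24.5 kcal/mol barrier at ωB97M-V/def2-TZVP//B3LYP-D3(BJ)/def2-SVP in the gas phase, in electronic energy, above the complex of the two partners.

How far have the bond changes come at the transition state? Judged by how far the bond changes have come at the transition state, 38% on average (under 40% early, over 60% late), the transition state is early; the per cent of the stretch says where it lies on the way, which is another measure.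

The two bonds to look at again are N6-C8 and N4-C2. What lengths and bond orders do they have once the path has passed the transition state, and where does the energy stand at that point? The point at 77% of the stretch of the path in which the bonds change has an electronic energy at B3LYP-D3(BJ)/def2-SVP in the gas phase of 8.3 kcal/mol above the complex of the two partners, with 1.83 Å for N6-C8 (bond order 0.68), 1.74 Å for N4-C2 (0.78). The point at 77% of that stretch is not the path's end: its energy stands 25.0 kcal/mol above the minimum at the product end of the path. The calculation gives a reaction energy of -16.7 kcal/mol at B3LYP-D3(BJ)/def2-SVP in the gas phase, in electronic energy, between the minima at the two ends of the path.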